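`FC(F)(F)[C:5](=[O:6])[O:1][CH2:4][CH:3]1CCCC1`

Look at what is drawn. C5 is the carbonyl carbon of an ester, with a trifluoromethyl group on it, O6 as its carbonyl oxygen and O1 as its single-bonded oxygen. O1 is bonded to C4, a methylene group, and C4 is bonded to C3, a cyclopentane ring carbon that carries H3. You can write the step out like this: `FC(F)(F)[C:5](=[O:6])[O:1][CH2:4][CH:3]1CCCC1>>FC(F)(F)[C:5]([OH:6])=[O:1].C1CC[C:3](=[CH2:4])C1`.

As drawn, from left to right, this step is an ester pyrolysis (syn elimination of an acid from a carboxylic or carbonic ester).

You can read three changes off the drawing: H3-O6 forms, H3-C3 breaks and C4-O1 breaks. Alongside them, C3-C4 rises to a double bond, O1-C5 rises to a double bond and C5-O6 drops to a single bond. The reacting atoms form a ring of six atoms at the transition state.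

Now think as the forecaster did, with only these structures in hand. The forecaster reasoned that the trifluoromethyl group would make the acid a good leaving group. It reasoned that O6 would be a weaker hydrogen acceptor. The forecaster expected H3-C3 to stretch before H3-O6 became a real bond. The forecaster argued that primary C4 could support little positive charge, so C4-O1 should not run too far. The forecaster judged that the transition state would be central. The forecaster expected one continuous path through one transition state. It reasoned that the trifluoromethyl group and the tertiary C3 should each bring the barrier below that of simple alkyl acetates.

Now you turn to the calculation. Energies are given in electronic energy at B3LYP-D3(BJ)/def2-SVP in the gas phase, unless something else is named, and a barrier is counted from the minimum at the reactant end of the path. Here bond orders are Wiberg bond orders in the IAO basis.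

Where do H3, O6 and C4 stand on the way up? At 26% of the stretch of the path in which the bonds change the electronic energy at B3LYP-D3(BJ)/def2-SVP in the gas phase is 27.6 kcal/mol above the minimum at the reactant end of the path, with H3-O6 at 1.72 Å (bond order 0.06), H3-C3 at 1.08 Å (0.84), C4-O1 at 1.59 Å (0.81).

Where does the transition state lie? The transition state lies at 75% of the stretch of the path in which the bonds change. Look at H3-C3 and C4-O1 at that point. At 75% of the stretch of the path in which the bonds change the electronic energy at B3LYP-D3(BJ)/def2-SVP in the gas phase is 46.2 kcal/mol above the minimum at the reactant end of the path, with H3-O6 at 1.39 Å (bond order 0.29), H3-C3 at 1.25 Å (0.52), C4-O1 at 2.08 Å (0.32).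

How far have the three bonds come there? The blind forecast that the transition state would be central holds: the three forming and breaking bonds have made 50% of their change in bond order at the transition state, on average: by that measure (under 40% early, over 60% late) it is central; where it lies on the way, in per cent of the stretch, is another measure. At the transition state, C4-O1 is further along than H3-O6.

Take the two bonds at H3: H3-C3 reaches half of its change at 76% of the stretch of the path in which the bonds change, and H3-O6 reaches half of its change at 78% of that stretch. The blind forecast that H3-C3 would change before H3-O6 along the path stays open: the calculation does not settle it.

How high is the barrier? The calculation comes to a 50.0 kcal/mol barrier in electronic energy above the minimum at the reactant end of the path at ωB97M-V/def2-TZVP//B3LYP-D3(BJ)/def2-SVP in the gas phase. Beside it stands a 46.2 kcal/mol barrier in electronic energy above the minimum at the reactant end of the path at B3LYP-D3(BJ)/def2-SVP in the gas phase. The blind forecast of 38.0 kcal/mol for the barrier in electronic energy above the minimum at the reactant end of the path at B3LYP-D3(BJ)/def2-SVP in the gas phase was 8.2 kcal/mol too low.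

And the shape of the path? The blind forecast that the path would run in one stage holds: the path runs in one stage.

Last, at 75% of the stretch of the path in which the bonds change the path is not yet at its end: the energy there lies 38.2 kcal/mol above the minimum at the product end of the path. The step comes with a reaction energy of 8.0 kcal/mol in electronic energy between the minima at the two ends of the path at B3LYP-D3(BJ)/def2-SVP in the gas phase.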